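A: The forecaster saw the structures, the bonds that change, the level, the medium and what was asked. It saw no number of the calculation.

B: Show me the step.

A: `C[C:5](=[O:3])[O:9][C@@H:1]([C@H](O)[C@@H](CS(=O)(=O)O)O)[C@H:7](NC(=O)C)CO>>[CH:1](=[C:7](/NC(=O)C)CO)/[C@H](O)[C@@H](CS(=O)(O)=O)O.[OH:3][C:5](C)=[O:9]`

B: What kind of step is that?

A: The drawing shows a loss of acetic acid from an acetate.

B: Read the structures for me.

A: The acetate sits on C1 through O9, and O3 is its carbonyl oxygen. C7 carries H7, the acetamide nitrogen and a hydroxymethyl group. C1 is joined to a hydroxyl-bearing carbon, and a sulfonic acid group stands further along the chain. C1-O9 and C7-H7 break, and O3-H7 forms. C7-C1 gains double-bond character, C5-O3 drops from a double to a single bond, and O9-C5 rises from a single to a double bond.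

B: What did the forecaster make of that?

A: The forecaster pictured O3 reaching back for H7 as C1-O9 broke. It reasoned that C1-O9 would stretch furthest. It also reasoned that C1 would carry partial positive charge.

B: And how did it get to a barrier?

A: The secondary centre at C1 should help somewhat. The hydroxyl-bearing neighbour should destabilise the developing cation. The sulfonic acid group should add a small inductive pull. The acetamide nitrogen on C7 should stabilise the forming double bond through conjugation. The forecaster expected a small free energy correction because the step is unimolecular.

B: What about the proton in flight?

A: The forecaster expected H7 near the middle between C7 and O3, slightly nearer C7. It reasoned that the carbon-oxygen cleavage would run ahead of the proton transfer.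

B: What kind of calculation do we set against this?

A: OrbMol v2 (a neural network potential) yielded both energies and geometries. The potential imitates ωB97M-V/def2-TZVPD. A small network taught on similar steps at the potential's target DFT level corrected the electronic energies. Numbers mean gas-phase free energy (low modes treated after Grimme, 298 K, 1 atm), counted from the reactant-side minimum.

B: How high does the step stand?

A: The calculation finds a 43.9 kcal/mol barrier. The blind forecast of 44.0 kcal/mol for the barrier lay 0.1 kcal/mol too high. A single starting conformer underlies the barrier.

B: And the energy between the two sides?

A: This step carries an energy change of -4.4 kcal/mol from start to end of the path, with the products together as one complex.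

B: Now the carbon-oxygen bond that breaks.

A: GFN2-xTB gave the Wiberg bond orders. The optimised structures have C1-O9 of length 1.45 Å in the path's first minimum and C1-O9 measuring 2.04 Å at the saddle point, with a C1-O9 bond order of 0.28.

B: What about the bonds around C5 and C1?

A: Here the calculation finds a C5-O3 bond order of 1.47, an O9-C5 bond order of 1.41 and a C7-C1 bond order of 1.37.

B: Then the proton, on the carbon side.

A: On this side there is a C7-H7 bond order of 0.43. The geometries add C7-H7 measuring 1.09 Å in the path's first minimum and C7-H7 measuring 1.31 Å at the saddle. The forecast of 1.28 Å for C7-H7 lay 0.03 Å too short.

B: And on the oxygen side?

A: The saddle point shows an O3-H7 bond order of 0.34. Its geometry has O3-H7 at 1.34 Å in the transition structure, and the product has an O3-H7 length of 1.01 Å at the path's end. The blind guess of 1.33 Å for O3-H7 at the saddle came out 0.01 Å too short. Not drawn is a hydrogen bond at the end, from the former H7 to a carbonyl oxygen. A hydrogen bond that is not drawn joins a hydroxyl hydrogen to O9 at all three points. The drawing leaves out a hydrogen bond from a hydroxyl hydrogen to O3, present at the end. The correction enters the electronic energy only, and the thermal terms are the potential's own.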